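How high is the barrier of this step, and from where should it be counted?

Look at the drawing before anything else: `O=c1o[cH:4][cH:8][cH:1][cH:2]1.COC(=O)[C:3](CO)=[CH2:9]>>COC(=O)[C@:3]1(CO)[C@H:2]2C(=O)O[C@H:4]([CH:8]=[CH:1]2)[CH2:9]1`. In `O=c1[cH:2][cH:1][cH:8][cH:4]o1`, C2 stands next to the ring carbonyl group and C4 is bonded to the ring oxygen. In `[CH2:9]=[C:3](CO)C(=O)OC`, C3 carries the ester group and the hydroxymethyl group, and C9 is a methylene end. Two bonds form, C2-C3 and C4-C9, and C3-C9 drops to a single bond.

As drawn, from left to right, this step is a Diels-Alder reaction of a 2-pyrone with an alkene.

A forecaster working from these drawings alone would start with the cost of the climb. The forecaster reasoned that the pyrone ring would give up part of its delocalization on reaching the transition state, and it thought this would make the climb harder than for an open-chain diene. It also expected the hydroxymethyl group to add cost at C3, the carbon that becomes quaternary. For the overall step, the forecaster reasoned that turning two pi bonds into two sigma bonds should pay strongly, and it thought the lost delocalization and the new bicyclic bridge should eat into that gain.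

Now we can bring in the calculation, and we need to fix our terms. Barriers are counted from the separated molecules; unless something else is named they are given in electronic energy, in the gas phase, at ωB97M-V/def2-TZVP//B3LYP-D3(BJ)/def2-SVP.

On that footing, the calculation finds a barrier of 17.8 kcal/mol in electronic energy above the separated molecules at ωB97M-V/def2-TZVP//B3LYP-D3(BJ)/def2-SVP in the gas phase. The blind forecast of 23.0 kcal/mol for the barrier in electronic energy above the separated molecules at ωB97M-V/def2-TZVP//B3LYP-D3(BJ)/def2-SVP in the gas phase came out 5.2 kcal/mol too high.

Next, consider the starting point of the count. The reactant end of the path is a minimum of its own, the complex of the two partners, and from there the climb comes out as a barrier of 23.6 kcal/mol in electronic energy above the complex of the two partners at ωB97M-V/def2-TZVP//B3LYP-D3(BJ)/def2-SVP in the gas phase. The same two zeros can also be compared at the level that produced the geometries. Counted from the complex of the two partners the barrier in electronic energy at B3LYP-D3(BJ)/def2-SVP in the gas phase is 7.9 kcal/mol higher than counted from the separated molecules. Keep basis-set superposition in mind: with a double-zeta basis, partners that sit close use each other's basis functions, so the complex and the saddle point both come out a few kcal/mol too low relative to the separated molecules.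

Now let us keep the structures and change only the method used for the energy. Keeping the structures of the saddle point and of the minima on both sides as B3LYP-D3(BJ)/def2-SVP gave them, the barrier in electronic energy above the separated molecules in the gas phase is 13.0 kcal/mol at B3LYP-D3(BJ)/def2-SVP, 25.0 kcal/mol at B3LYP/6-31G(d), 15.0 kcal/mol at M06-2X/6-311+G(d,p), 14.0 kcal/mol at PBE0-D3(BJ)/def2-TZVP and 17.8 kcal/mol at ωB97M-V/def2-TZVP. Each of these can then be set against the starting level, one at a time. Going from B3LYP-D3(BJ)/def2-SVP to B3LYP/6-31G(d)//B3LYP-D3(BJ)/def2-SVP, in electronic energy in the gas phase, raises the barrier, counted from the separated molecules, by 12.0 kcal/mol. Next, going from B3LYP-D3(BJ)/def2-SVP to M06-2X/6-311+G(d,p)//B3LYP-D3(BJ)/def2-SVP, in electronic energy in the gas phase, raises the barrier, counted from the separated molecules, by 2.0 kcal/mol. Finally, going from B3LYP-D3(BJ)/def2-SVP to PBE0-D3(BJ)/def2-TZVP//B3LYP-D3(BJ)/def2-SVP, in electronic energy in the gas phase, moves the barrier, counted from the separated molecules, by 1.0 kcal/mol, which counts as about the same.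

That leaves the question of where the step leads. The path has a reaction energy in electronic energy between the minima at the two ends of the path at ωB97M-V/def2-TZVP//B3LYP-D3(BJ)/def2-SVP in the gas phase that comes to -24.0 kcal/mol. It also has a reaction energy in electronic energy between the minima at the two ends of the path at B3LYP-D3(BJ)/def2-SVP in the gas phase that comes to -17.3 kcal/mol. The two sides show a reaction energy in electronic energy between the separate, relaxed molecules of the two sides at ωB97M-V/def2-TZVP//B3LYP-D3(BJ)/def2-SVP in the gas phase that comes to -30.5 kcal/mol. The blind forecast of -16.0 kcal/mol for the reaction energy in electronic energy between the separate, relaxed molecules of the two sides at ωB97M-V/def2-TZVP//B3LYP-D3(BJ)/def2-SVP in the gas phase came out 14.5 kcal/mol too high.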